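Which bonds have to be made and broken to get across this step, `C[c:9]1[n:1][n:2][cH:6][n:3][n:5]1.Br[C:11]#[CH:8]>>C[C@:9]12[N:1]=[N:2][C@H:6]([N:3]=[N:5]1)[CH:8]=[C:11]2Br`?

The step drawn here, read from left to right, is a Diels-Alder reaction of an azine with an alkyne.

C9-C11 and C6-C8 are the two bonds that have to be made. The azine is a tetrazine, a six-membered ring running C9, N1, N2, C6, N3, N5, with four nitrogens and two carbons. C9 bears the methyl group and C6 bears a hydrogen. The alkyne is bromoethyne: C11 bears the bromine and C8 bears a hydrogen. C9-C11 closes between the two carbons that bear the substituents, and C6-C8 closes between the two carbons that bear hydrogen. C11-C8 drops to a double bond. N1-N2 and N5-N3 each rise to a double bond. C9-N1, C9-N5, N2-C6 and N3-C6 each drop to a single bond. In the product, C9 and C6 are bridgeheads, linked by three bridges of two atoms each: N1 and N2, N5 and N3, C11 and C8.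

As its zero a barrier has the separated molecules; barriers are told in electronic energy, at B3LYP-D3(BJ)/def2-SVP; no structure was relaxed in a solvent model: each such model acts on the gas-phase geometries as they are. For this step a barrier of 15.7 kcal/mol in a conductor-like polarizable continuum model of acetonitrile stands beside one of 17.3 kcal/mol in the SMD (solvation model based on density) continuum model of acetonitrile; that makes a shift of +1.6 kcal/mol. Taking the 182 counted steps of the class together, a median shift of +1.8 kcal/mol is found, and a span of +1.3 kcal/mol to +2.3 kcal/mol for eight of ten; this step belongs to those counted and lies within that span. Should a further step of the class come up, the barrier in the SMD model of acetonitrile is estimated as the one in the conductor-like model of acetonitrile plus 1.8 kcal/mol, the margin being 0.5 kcal/mol (so far does the span reach from its median); the margin is as wide as the shift scatters in the class and says nothing of a model's accuracy. With this step's own numbers the rule reads 15.7 kcal/mol plus 1.8 kcal/mol, or 17.5 kcal/mol; the calculation in the SMD model of acetonitrile gives 17.3 kcal/mol, and that leaves 0.2 kcal/mol, inside the margin; the barrier in the conductor-like model of acetonitrile, left as it is, lies 1.6 kcal/mol from the value computed in the SMD model of acetonitrile.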